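Notes to self: read the drawings before touching any energy. The nitrone `COC(=O)C[N+:7](=[CH2:9])[O-:1]` has two hydrogens on C9, a formal plus on N7, which also bears the methylene-ester arm, and a formal minus on O1. The alkene `C1CC1[CH:8]=[CH2:2]` has C2 as a plain methylene end, while C8 bears one hydrogen and the cyclopropyl group.

Each alkene carbon can bond to C9 or to O1, and that gives the fork. With the substituted carbon at carbon, the drawing is `COC(=O)C[N+:7](=[CH2:9])[O-:1].C1CC1[CH:8]=[CH2:2]>>COC(=O)C[N:7]1[CH2:9][C@H:8](C2CC2)[CH2:2][O:1]1`. There C9-C8 forms and O1-C2 forms. With the substituted carbon at oxygen, the drawing is `COC(=O)C[N+:7](=[CH2:9])[O-:1].C1CC1[CH:8]=[CH2:2]>>COC(=O)C[N:7]1[CH2:9][CH2:2][C@@H:8](C2CC2)[O:1]1`. There C9-C2 forms and O1-C8 forms. In both orientations C9-N7 drops to a single bond, and the alkene bond between C8 and C2 drops to a single bond. The product is a ring of five atoms with N7 bonded to O1.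

Each orientation also comes under two names, endo and exo, with cyclopropyl as the reference group and the same bonds changing. That makes four paths from one pair of molecules: endo substituted carbon at carbon, endo substituted carbon at oxygen, exo substituted carbon at oxygen and exo substituted carbon at carbon. I'll call the two orientations the carbon pair and the oxygen pair.

The forecaster thought that C8 would stabilise partial positive character best. The forecaster reasoned that a new bond from C9 to the substituted carbon would be the more demanding one. The forecaster judged that both paths of the oxygen pair should lie below both paths of the carbon pair. The forecaster argued that an unsubstituted C9 would give the endo approach no benefit. The forecaster reasoned that the ester arm on N7 would put pressure on the endo side. The forecaster judged that exo should lie below endo in each orientation. The forecaster expected that the barriers would rise from exo at oxygen through endo at oxygen and exo at carbon to endo at carbon.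

The level is ωB97M-V/def2-TZVP//B3LYP-D3(BJ)/def2-SVP in the gas phase, the energies are given in electronic energy and a barrier is counted from the separated molecules, unless something else is named. Concerning the sequence of the four paths, the blind forecast that the barriers would rise in the order the exo substituted carbon at oxygen path, the endo substituted carbon at oxygen path, the exo substituted carbon at carbon path and the endo substituted carbon at carbon path holds as far as the calculation tells them apart: in rising order of the barrier in electronic energy above the separated molecules at ωB97M-V/def2-TZVP//B3LYP-D3(BJ)/def2-SVP in the gas phase: the exo substituted carbon at oxygen path, 10.9 kcal/mol; the endo substituted carbon at oxygen path, 12.1 kcal/mol; the exo substituted carbon at carbon path, 13.4 kcal/mol, and the endo substituted carbon at carbon path, 13.8 kcal/mol, about the same.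

The exo substituted carbon at oxygen path is favoured over the endo substituted carbon at oxygen path, of the paths computed. Within that same pair, the barrier in electronic energy above the separated molecules at ωB97M-V/def2-TZVP//B3LYP-D3(BJ)/def2-SVP in the gas phase of the exo substituted carbon at oxygen path lies 1.2 kcal/mol below that of the endo substituted carbon at oxygen path. Across to the exo path of the carbon pair, the barrier in electronic energy above the separated molecules at ωB97M-V/def2-TZVP//B3LYP-D3(BJ)/def2-SVP in the gas phase of the exo substituted carbon at oxygen path lies 2.5 kcal/mol below that of the exo substituted carbon at carbon path.

Now the transition states. The bond orders are of Wiberg's kind, in the IAO basis and the charges are IAO charges, at B3LYP-D3(BJ)/def2-SVP. The transition state is early in all four paths. For the carbon pair, the two forming bonds have made 39% of their change in bond order on average at the transition state of the endo substituted carbon at carbon path, and the two forming bonds have made 39% of their change in bond order on average at the transition state of the exo substituted carbon at carbon path. For the oxygen pair, the two forming bonds have made 37% of their change in bond order on average at the transition state of the endo substituted carbon at oxygen path, and the two forming bonds have made 36% of their change in bond order on average at the transition state of the exo substituted carbon at oxygen path. How evenly do the two new bonds share the change? In rising order of the synchronicity at the transition state: the endo substituted carbon at oxygen path, 0.85, and the exo substituted carbon at oxygen path, 0.86, about the same; the endo substituted carbon at carbon path, 0.93, and the exo substituted carbon at carbon path, 0.95, about the same.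

Next, the alkene end of the dipole's partner. The calculation has a charge of -0.16 e on C8 at the transition state of the endo substituted carbon at carbon path and a charge of -0.23 e on C2. The endo partner in the oxygen pair carries a charge of -0.07 e on C8 at the transition state of the endo substituted carbon at oxygen path and a charge of -0.32 e on C2.

Then the oxygen of the dipole. The carbon pair has a charge of -0.44 e on O1 at the transition state of the endo substituted carbon at carbon path and a charge of -0.43 e on O1 at the transition state of the exo substituted carbon at carbon path. The oxygen pair comes to a charge of -0.47 e on O1 at the transition state of the endo substituted carbon at oxygen path and a charge of -0.46 e on O1 at the transition state of the exo substituted carbon at oxygen path. Does the charge on O1 go along with the barrier?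

Among the four paths, in every pair that differs in both, the lower barrier in electronic energy above the separated molecules at ωB97M-V/def2-TZVP//B3LYP-D3(BJ)/def2-SVP in the gas phase goes with the more negative charge on O1 at the transition state; in two further pairs the barrier differs though that charge does not.

Now the reaction energies. In the calculation, in rising order of the reaction energy in electronic energy between the separate, relaxed molecules of the two sides at ωB97M-V/def2-TZVP//B3LYP-D3(BJ)/def2-SVP in the gas phase: the endo substituted carbon at oxygen path, -38.1 kcal/mol, and the exo substituted carbon at oxygen path, -37.5 kcal/mol, about the same; the exo substituted carbon at carbon path, -34.9 kcal/mol, and the endo substituted carbon at carbon path, -34.5 kcal/mol, about the same. Does the reaction energy go along with the barrier here?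

Among the four paths, in every pair that differs in both, the lower barrier in electronic energy above the separated molecules at ωB97M-V/def2-TZVP//B3LYP-D3(BJ)/def2-SVP in the gas phase goes with the lower reaction energy between the separate, relaxed molecules of the two sides; in one further pair the barrier differs though the reaction energy does not.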